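`C/[C:9](C(N)=O)=[C:8](/[OH:2])[CH2:6]C`

C6-C9 has to be made and C6-C8 has to be broken in `C/[C:9](C(N)=O)=[C:8](/[OH:2])[CH2:6]C>>[H]/[O+:2]=[C-:8]\[C:9](C)(C(N)=O)[CH2:6]C`. This step is classed by the bonds that change in it: a carbon-carbon bond forms, a carbon-carbon bond breaks, a carbon-oxygen single bond becomes a double bond and a carbon-carbon double bond becomes a single bond; the other members are steps that start from one molecule, taken from a public data set and computed anew, that share this pattern. In the steps of one class the same bonds change and the same ones share an atom; the members have at most 10 non-hydrogen atoms.

As a synthetic chemist, I start with what is in the flask: an open-chain enol with an amide on its double bond. The double bond runs between C8 and C9 and carries four groups and no hydrogen. C8 bears the hydroxyl oxygen O2 and an ethyl group, attached through its methylene carbon C6. C9 bears a methyl group and a primary amide group, attached through the amide carbon. The two bond changes at C6 carry the ethyl group, with its methyl end, from C8 over to the neighbouring C9. At the same time, C8-O2 rises to a double bond and C8-C9 drops to a single bond. At the saddle point three of the four labelled atoms form a ring, and the other labelled atom lies outside it. What is new in the product is a quaternary C9, with four different groups on it: methyl, ethyl, the amide group and C8. C8 now has two neighbours, C9 and O2, and is drawn with a formal negative charge. O2 bears its hydrogen and is drawn with a formal positive charge, and the molecule as a whole is neutral.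

On geometries from B3LYP-D3(BJ)/def2-SVP throughout: electronic energies in the gas phase, with barriers from the minimum at the reactant end of the path. This step's barrier reads 94.7 kcal/mol at B3LYP/def2-SVP and 93.4 kcal/mol at B3LYP-D3(BJ)/def2-SVP, a move by -1.3 kcal/mol. Among the 73 steps of its class computed alike the median move is -0.4 kcal/mol; between -0.9 kcal/mol and +0.3 kcal/mol lie eight of ten: this step lies under the lower end of that span. -0.4 kcal/mol: so small is the class's median move between B3LYP/def2-SVP and B3LYP-D3(BJ)/def2-SVP; for a next step of this class computed alike the allowance is what matters, 0.7 kcal/mol around the barrier at B3LYP/def2-SVP with the median added; eight of ten or more of the counted steps lay inside. This step's own barriers, 94.7 kcal/mol at B3LYP/def2-SVP and 93.4 kcal/mol at B3LYP-D3(BJ)/def2-SVP, differ by 1.3 kcal/mol; once the median is added the distance is 0.9 kcal/mol (the sum: 94.3 kcal/mol): outside the allowance. This step is one of the 73 steps counted.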